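A first thought on seeing `C[C:3]#[N+:6][CH2-:5].C[C:7]#[C:1]C1CCC1>>C[C:3]1=[N:6][CH2:5][C:1](C2CCC2)=[C:7]1C` goes to the methylene carbon C5. The forecaster reasoned that C5 should be strongly nucleophilic and that C3 should be the electrophilic end, a ranking that is probably mistaken, as the nitrile carbon, here C3, is usually the more nucleophilic end of such a dipole. The step drawn here, read from left to right, is a 1,3-dipolar cycloaddition of a nitrile ylide to an alkyne. Partner A is `[CH2-:5][N+:6]#[C:3]C`, which bears C3, C5 and N6, and partner B is `C[C:7]#[C:1]C1CCC1`, which bears C1 and C7.

What can be read off the drawing alone? In partner A, N6 stands between C3 and C5. Partner B carries a methyl group on C7 and a cyclobutyl group on C1. The bonds C3-C7 and C5-C1 form. The product has a five-membered ring with one nitrogen in it.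

How hard should the step be? The forecaster reasoned that partner B should be a poor electron acceptor, and it thought that the filled orbital of partner A would meet the empty orbital of partner B. It reasoned that the alkyl groups would raise that empty orbital and make the climb harder than for an activated alkyne. The reactivity of partner A was thought to keep the step easy enough. Bending partner A out of its linear shape was expected to be the main cost. The forecaster concluded with a figure for the barrier above the complex of the two partners.

What should the transition state look like? The forecaster reasoned that the methylene, which it took for the nucleophilic end, should make C5-C1 the shorter contact, and it expected C3-C7 to be the longer one. The forecaster judged the step strongly exothermic, yet it pictured both distances as partly contracted and the transition state as central.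

Does anything intervene between the partners and the product? In the calculation the path runs in one stage, through a transition state with a single imaginary frequency of 330i cm-1.

Which distances have to be checked? Start at C7, where the optimised structure has a C3-C7 distance of 2.43 Å at the transition state. The forecast of 2.50 Å for C3-C7 is 0.07 Å longer than the calculated value and counts as a hit. The contact at C1 is the next to ask about, and there the structure has a C5-C1 distance of 2.52 Å. The forecast of 2.25 Å for C5-C1 is 0.27 Å shorter than the calculated value. The guess that C5-C1 would be the shorter of the two contacts does not hold. Where do these contacts end up? The new bonds come to a C3-C7 distance of 1.49 Å at the product end of the path and a C5-C1 distance of 1.51 Å. How is the motion across the saddle point shared? Of the stretching of the two forming bonds in the imaginary mode, C3-C7 makes up 38%.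

A distance alone says little about bonding, and the sceptic wants bond orders too. Charges are IAO charges and bond orders are Wiberg bond orders in the IAO basis, at B3LYP-D3(BJ)/def2-SVP. The two new contacts show C3-C7 with a bond order of 0.20 at the transition state and C5-C1 with a bond order of 0.20. And the neighbours? The same structure has C7-C1 with a bond order of 2.56 and C5-N6 with a bond order of 1.45. How far has each forming bond come? C3-C7 has covered 19% of the way to its product bond order, and C5-C1 has covered 20% of the way to its product bond order. C5-C1 and C3-C7 are about equally far along at the transition state, with a synchronicity of 0.99 at the transition state. The blind forecast that the transition state would be central does not hold: this is an early transition state.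

Has charge crossed between the partners? Partner A has given up 0.10 e of charge at the transition state, and partner B has taken up 0.10 e of charge at the transition state.

Only now can the energies be asked about, and their terms have to be fixed beforehand. The setting, unless another is named: enthalpy, ωB97X-D/def2-TZVP//B3LYP-D3(BJ)/def2-SVP, the gas phase, with a barrier measured from the complex of the two partners. What lies between the two ends of the path? Here the calculation places a reaction energy of -86.6 kcal/mol between the minima at the two ends of the path, in enthalpy at ωB97X-D/def2-TZVP//B3LYP-D3(BJ)/def2-SVP in the gas phase. What does reshaping the partners cost, and what does their contact return? The 10.5 kcal/mol of electronic energy to distort partner A, the 8.4 kcal/mol of electronic energy to distort partner B and the electronic interaction energy of -10.7 kcal/mol between them add up to the barrier of 8.2 kcal/mol in electronic energy above the separated molecules at B3LYP-D3(BJ)/def2-SVP in the gas phase. One height remains to be settled, and the calculation arrives at a barrier that comes to 15.6 kcal/mol above the complex of the two partners, in enthalpy at ωB97X-D/def2-TZVP//B3LYP-D3(BJ)/def2-SVP in the gas phase. The blind forecast of 14.0 kcal/mol for the barrier in enthalpy above the complex of the two partners at ωB97X-D/def2-TZVP//B3LYP-D3(BJ)/def2-SVP in the gas phase lies 1.6 kcal/mol under the calculated value and counts as a hit.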